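Two groups sit on the reacting atoms of `CC(=O)O[C:3]([CH:7]=[CH2:9])=[CH2:5].CC(=O)OC[CH:1]=[O:2]>>CC(=O)OC[C@H:1]1[CH2:5][C:3](OC(C)=O)=[CH:7][CH2:9][O:2]1`: an acetoxy group on C3, an inner carbon of the diene chain C5, C3, C7, C9, and an acetoxymethyl group on C1, the aldehyde carbon bonded to O2. C5 and C9 are bare methylene ends. C5-C1 and C9-O2 are the two new bonds, and they close a six-membered ring that holds O2. In the same step C3-C7 rises to a double bond, while C5-C3, C7-C9 and C1-O2 each drop to a single bond.

The step drawn here, read from left to right, is a hetero-Diels-Alder reaction of a diene with a heterodienophile.

From the structures the forecaster reasoned that a carbonyl group would be a poorer two-atom partner than an activated alkene because its pi bond is strong. The ester oxygen on the diene should raise its reactivity somewhat. The acetoxymethyl group should make C1 a little more electrophilic. The forecaster concluded that the barrier would stand slightly under that of a simple aldehyde. For the energy of the whole step, the forecaster reasoned that turning two pi bonds into two sigma bonds should release energy. It expected less release than in an all-carbon case because the strong carbonyl pi bond would be consumed.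

Unless the sentence names something else, read every energy as electronic energy at ωB97M-V/def2-TZVP on geometries from B3LYP-D3(BJ)/def2-SVP in the gas phase and every barrier as measured from the separated molecules. This step's numbers are for its exo transition state, which lies above the endo one. The climb to the saddle point comes out as a 22.6 kcal/mol barrier above the separated molecules, in electronic energy at ωB97M-V/def2-TZVP//B3LYP-D3(BJ)/def2-SVP in the gas phase. The blind forecast of 26.0 kcal/mol for the barrier in electronic energy above the separated molecules at ωB97M-V/def2-TZVP//B3LYP-D3(BJ)/def2-SVP in the gas phase lies 3.4 kcal/mol over the calculated value.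

From the bare electronic energy, the first correction leads to a 24.7 kcal/mol barrier above the separated molecules, in electronic energy with zero-point energy at ωB97M-V/def2-TZVP//B3LYP-D3(BJ)/def2-SVP in the gas phase. The following kind of energy brings a 23.8 kcal/mol barrier above the separated molecules, in enthalpy at ωB97M-V/def2-TZVP//B3LYP-D3(BJ)/def2-SVP in the gas phase. Then comes a 39.0 kcal/mol barrier above the separated molecules, in free energy (harmonic, 1 atm) at ωB97M-V/def2-TZVP//B3LYP-D3(BJ)/def2-SVP in the gas phase. The treatment of low modes leads to a 39.5 kcal/mol barrier above the separated molecules, in free energy (low modes after Grimme, 1 atm) at ωB97M-V/def2-TZVP//B3LYP-D3(BJ)/def2-SVP in the gas phase. The standard state is the reference concentration at which each species is counted in a free energy, the fixed pressure of a gas or the fixed molarity of a dissolved species. Referred to the molar state, the calculation gives a 37.1 kcal/mol barrier above the separated molecules, in free energy (harmonic, 1 M) at ωB97M-V/def2-TZVP//B3LYP-D3(BJ)/def2-SVP in the gas phase. With the low modes treated as well, the figure is a 37.6 kcal/mol barrier above the separated molecules, in free energy (low modes after Grimme, 1 M) at ωB97M-V/def2-TZVP//B3LYP-D3(BJ)/def2-SVP in the gas phase.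

The same saddle point can also be taken through other levels of theory. On the geometries optimised at B3LYP-D3(BJ)/def2-SVP, the saddle point's and those of the minima on both sides, the barrier in electronic energy above the separated molecules in the gas phase comes to 16.7 kcal/mol at B3LYP-D3(BJ)/def2-SVP, 15.5 kcal/mol at B3LYP-D3(BJ)/6-31G(d), 21.8 kcal/mol at M06-2X/6-311+G(d,p), 23.1 kcal/mol at M06-2X/def2-TZVP and 22.6 kcal/mol at ωB97M-V/def2-TZVP. Measured against the level of the geometries, in electronic energy in the gas phase, the change from B3LYP-D3(BJ)/def2-SVP to B3LYP-D3(BJ)/6-31G(d)//B3LYP-D3(BJ)/def2-SVP lowers the barrier, counted from the separated molecules, by 1.2 kcal/mol. In the same comparison, in electronic energy in the gas phase, the change from B3LYP-D3(BJ)/def2-SVP to M06-2X/6-311+G(d,p)//B3LYP-D3(BJ)/def2-SVP raises the barrier, counted from the separated molecules, by 5.1 kcal/mol. Likewise, in electronic energy in the gas phase, the change from B3LYP-D3(BJ)/def2-SVP to M06-2X/def2-TZVP//B3LYP-D3(BJ)/def2-SVP raises the barrier, counted from the separated molecules, by 6.4 kcal/mol.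

The path ends in a reaction energy that comes to -25.1 kcal/mol between the minima at the two ends of the path, in electronic energy at ωB97M-V/def2-TZVP//B3LYP-D3(BJ)/def2-SVP in the gas phase. The level of the geometries gives a reaction energy that comes to -22.2 kcal/mol between the minima at the two ends of the path, in electronic energy at B3LYP-D3(BJ)/def2-SVP in the gas phase. The two sides differ by a reaction energy that comes to -31.0 kcal/mol between the separate, relaxed molecules of the two sides, in electronic energy at ωB97M-V/def2-TZVP//B3LYP-D3(BJ)/def2-SVP in the gas phase. The blind forecast of -17.0 kcal/mol for the reaction energy in electronic energy between the separate, relaxed molecules of the two sides at ωB97M-V/def2-TZVP//B3LYP-D3(BJ)/def2-SVP in the gas phase lies 14.0 kcal/mol over the calculated value.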